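Which bonds have to change when these two ketenes join, and what does each reacting atom carry at the end?

The reaction as drawn is `ClC=[C:5]=[O:8].O=[C:9]=[CH:7]Br>>O=[C:9]1[O:8]/[C:5](=C/Cl)[C@@H:7]1Br`.

The step drawn here, read from left to right, is a [2+2] cycloaddition of two ketenes to a 4-alkylidene beta-lactone (the diketene type).

Two bonds have to be made, C7-C5 and C9-O8, and two double bonds of the reactants, C7-C9 and C5-O8, each drop to a single bond. Those four bonds are the whole list of changes.

Now look at where these atoms sit. One molecule is chloroketene, `ClC=[C:5]=[O:8]`. Its central carbon is C5, which has a double bond to O8 and a double bond to an unlabelled carbon. That unlabelled carbon bears the chlorine and one hydrogen, so the chlorine stands on the carbon next to C5 and on neither of the atoms that gain a new bond.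

The other molecule is bromoketene, `O=[C:9]=[CH:7]Br`. Its central carbon is C9, with a double bond to an unlabelled oxygen and a double bond to C7. C7 bears the bromine and one hydrogen, so here the halogen stands directly on a reacting atom.

Each ketene also keeps one double bond out of the list of changes: the carbon-carbon double bond of chloroketene and the carbon-oxygen double bond of bromoketene both stand in the product as double bonds.

The product, `O=[C:9]1[O:8]/[C:5](=C/Cl)[C@@H:7]1Br`, holds a new four-membered ring of C5, C7, C9 and O8. C9 now bears the carbonyl oxygen outside the ring, C5 bears the exocyclic double bond to the chlorine-bearing carbon, and C7 is a stereocentre bearing bromine and hydrogen.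

Both barriers count from the separated molecules, at B3LYP-D3(BJ)/def2-SVP in the gas phase, with geometries and harmonic frequencies of that level; in this class two molecules meet at the saddle point.

Zero-point energy is what a molecule's vibrations keep at absolute zero; a barrier takes in its change from starting point to saddle point.

This reaction's barrier: 14.1 kcal/mol in electronic energy, 15.1 kcal/mol with zero-point energy; the correction is +1.0 kcal/mol.

272 reactions counted for the class: a median correction of +1.3 kcal/mol, four in five between +0.8 kcal/mol and +1.9 kcal/mol.

What to try on a further reaction of the class: add 1.3 kcal/mol, allow a margin of 0.6 kcal/mol; at least four cases in five stayed inside that.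

Here: 15.4 kcal/mol by the sum, 15.1 kcal/mol by the calculation: 0.3 kcal/mol apart, inside the margin.

How often such an estimate holds was counted on some computed cases of the class; for further cases it may hold less often.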